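The forecaster had before it two drawn molecules, the ring they close to, the list of bonds that change and the label s-cis. It had no geometry, no energy, no charge and no bond order from any calculation. What it saw was `CC(=O)[CH:7]=[N+:6]=[N-:1]`, a chain in which an acetyl group sits on C7 and C7 carries the two nitrogens N6 and N1, and `C/[CH:2]=[CH:3]/[N+](=O)[O-]`, an alkene with a methyl group on C2 and a nitro group on C3. For the names used below, partner A is `CC(=O)[CH:7]=[N+:6]=[N-:1]`, which bears N1, N6 and C7, and partner B is `C/[CH:2]=[CH:3]/[N+](=O)[O-]`, which bears C2 and C3. The product `CC(=O)[C@@H:7]1[N:6]=[N:1][C@H:2](C)[C@H:3]1[N+](=O)[O-]` is a ring of five atoms in which C7-C3 forms and N1-C2 forms.

How would the two ends pair up in time and in space? The forecaster reasoned that C7 is the nucleophilic end of its molecule. It mistakenly thought that the nitro group makes C3 the carbon that such an end seeks, though that group makes the far carbon, C2, the electrophilic one. From this supposed uneven demand the forecaster expected an uneven saddle point, with the carbon-carbon contact drawn in and the nitrogen-carbon contact expected to stay open by a clear margin.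

How high would the climb be? The forecaster argued that both molecules carry a group that pulls electrons, and that this should widen the orbital gap that counts. It also thought that the s-cis arrangement of the acetyl group might cost something on approach. The barrier was therefore expected to be neither very small nor prohibitive.

Where on the path would the saddle point lie? The forecaster assumed a strong release of energy on ring closure, and it reasoned that bond making should then be only partly done at the top. Its guess was an early transition state.

Now to the optimised saddle point, where the reacting atoms form a ring of five. It is marked by a single imaginary frequency of 463i cm-1. The carbon-carbon contact comes out as a C7-C3 distance of 2.21 Å at the transition state. The forecast of 2.20 Å for C7-C3 was 0.01 Å too short, which counts as a hit.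

The other contact is the next to ask about. The computed structure has an N1-C2 distance of 2.05 Å. For this distance, the forecast of 2.70 Å for N1-C2 was 0.65 Å too long. At the far end of the path the calculation finds a C7-C3 distance of 1.52 Å at the product end of the path and an N1-C2 distance of 1.48 Å.

What do the orbitals say about the gap that the argument turned on? In the calculation, the gap from the HOMO of partner B to the LUMO of partner A at B3LYP-D3(BJ)/def2-SVP, 6.0 eV, is larger than the gap from the HOMO of partner A to the LUMO of partner B at B3LYP-D3(BJ)/def2-SVP, 4.4 eV.

What does the climb cost? A word on conventions is needed here: barriers are counted from the complex of the two partners; unless something else is named they are given in electronic energy, in the gas phase, at ωB97M-V/def2-TZVP//B3LYP-D3(BJ)/def2-SVP. Splitting the climb from the separated molecules into its parts, the 25.7 kcal/mol of electronic energy to distort partner A, the 11.1 kcal/mol of electronic energy to distort partner B and the electronic interaction energy of -24.6 kcal/mol between them add up to the barrier of 12.2 kcal/mol in electronic energy above the separated molecules at B3LYP-D3(BJ)/def2-SVP in the gas phase. Counted from the complex, the saddle point stands at a 24.2 kcal/mol barrier in electronic energy above the complex of the two partners at ωB97M-V/def2-TZVP//B3LYP-D3(BJ)/def2-SVP in the gas phase. On the height, the blind forecast of 13.0 kcal/mol for the barrier in electronic energy above the complex of the two partners at ωB97M-V/def2-TZVP//B3LYP-D3(BJ)/def2-SVP in the gas phase was 11.2 kcal/mol too low. The ring closure itself comes with a reaction energy in electronic energy between the minima at the two ends of the path at ωB97M-V/def2-TZVP//B3LYP-D3(BJ)/def2-SVP in the gas phase that comes to -23.7 kcal/mol.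

How far have the bonds come at the top, and how much charge has passed between the molecules? For what follows, the charges are IAO charges and the bond orders are of Wiberg's kind, in the IAO basis, at B3LYP-D3(BJ)/def2-SVP. At the saddle point partner A has given up 0.10 e of charge at the transition state. Bond by bond, C7-C3 has covered 36% of the way to its product bond order at the transition state, and N1-C2 has covered 44% of the way to its product bond order. On average the two forming bonds stand at 40% of their change in bond order. As to the place of the saddle point on the path, the blind forecast that the transition state would be early holds: this is an early transition state.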